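Start with the groups around the reacting atoms in `C=C(C)[N:5]([C:2](=C)[OH:4])[NH2:7]`. N5 is the hub. It carries three things: an isopropenyl group, the amino nitrogen N7 with its hydrogens, and the vinylic carbon C2. C2 in turn holds a terminal methylene by a double bond and the hydroxyl oxygen O4. One of the hydrogens on N7 is H7.

The products are `[H]/[N:7]=[N+:5](\C(=C)C)[C-:2]=C` and water, `[OH2:4]`. Reading one side against the other, the hydroxyl group leaves C2 and picks up H7 on its way out. In bond terms, C2-O4 breaks, N7-H7 breaks, and O4-H7 forms. N5-N7, drawn single in the reactant, rises to a double bond in the product. What remains on the organic fragment is a positive formal charge on N5 and a negative one on C2, which keeps its methylene partner. The hydrogen has to travel from N7 across to O4, and the atoms involved are H7, N7, N5, C2 and O4. At the saddle point these reacting atoms form a ring of five.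

Water is lost from a neutral molecule and a charge-separated fragment is left. How high is the climb to that five-membered saddle point? And how much does the answer move when the same structures are put through other levels of theory? One convention comes ahead of the energies: the level is B3LYP-D3(BJ)/def2-SVP in the gas phase and the energies are given in electronic energy, unless something else is named; a barrier is counted from the minimum at the reactant end of the path.

For the climb the calculation gives a barrier of 65.1 kcal/mol in electronic energy above the minimum at the reactant end of the path at B3LYP-D3(BJ)/def2-SVP in the gas phase. Where the path ends is the next thing to ask, and the calculation gives a 55.5 kcal/mol reaction energy in electronic energy between the minima at the two ends of the path at B3LYP-D3(BJ)/def2-SVP in the gas phase.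

Now the other levels, each as a single point on the structures already found. With the first of them the calculation gives a barrier of 68.7 kcal/mol in electronic energy above the minimum at the reactant end of the path at M06-2X/def2-TZVP//B3LYP-D3(BJ)/def2-SVP in the gas phase. Set against the starting value, going from B3LYP-D3(BJ)/def2-SVP to M06-2X/def2-TZVP//B3LYP-D3(BJ)/def2-SVP, in electronic energy in the gas phase, raises the barrier, counted from the minimum at the reactant end of the path, by 3.6 kcal/mol. For the end of the path the calculation finds a 57.0 kcal/mol reaction energy in electronic energy between the minima at the two ends of the path at M06-2X/def2-TZVP//B3LYP-D3(BJ)/def2-SVP in the gas phase.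

The last level is treated the same way, and the calculation gives a barrier of 68.5 kcal/mol in electronic energy above the minimum at the reactant end of the path at ωB97M-V/def2-TZVP//B3LYP-D3(BJ)/def2-SVP in the gas phase. Here going from B3LYP-D3(BJ)/def2-SVP to ωB97M-V/def2-TZVP//B3LYP-D3(BJ)/def2-SVP, in electronic energy in the gas phase, raises the barrier, counted from the minimum at the reactant end of the path, by 3.4 kcal/mol. For the two ends of the path the calculation gives a 57.1 kcal/mol reaction energy in electronic energy between the minima at the two ends of the path at ωB97M-V/def2-TZVP//B3LYP-D3(BJ)/def2-SVP in the gas phase.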